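`CC[C@@:5]1(c2cc(F)cc(F)c2)[CH2:8][C:3](=O)[O:7]1`

On C5 of `CC[C@@:5]1(c2cc(F)cc(F)c2)[CH2:8][C:3](=O)[O:7]1` stand an ethyl group and a phenyl ring with fluorine atoms at both meta positions; next to C5 lie the ring oxygen O7 and the methylene carbon C8, and C8 is joined in turn to the carbonyl carbon C3. The step as drawn is `CC[C@@:5]1(c2cc(F)cc(F)c2)[CH2:8][C:3](=O)[O:7]1>>CC[C:5](c1cc(F)cc(F)c1)=[O:7].O=[C:3]=[CH2:8]`. As drawn, from left to right, this step is a [2+2] cycloreversion of a beta-lactone to a ketene and a carbonyl compound. The ring of the reactant has four atoms, in the sequence C5, C8, C3, O7, with O7 bonded back to C5. C5 bears no hydrogen: its four substituents are the ethyl group, the difluorophenyl ring, C8 and O7, all different, and the drawing fixes its configuration. Each fluorine-bearing carbon lies three bonds from C5. C8 bears two hydrogens and is otherwise bonded to C5 and C3. C3 carries a double bond to an oxygen outside the ring, and O7 is singly bonded to C3 and C5. Two ring bonds that share no atom are lost: C8-C5 breaks and O7-C3 breaks. The other two ring bonds remain and change order: C8-C3 rises to a double bond, and C5-O7 rises to a double bond. The four ring atoms thus part into two pairs. C5 and O7 make up the carbonyl group of the ketone `CC[C:5](=[O:7])c1cc(F)cc(F)c1`, where C5 bears the ethyl group and the difluorophenyl ring and is no longer a stereocentre. C8 and C3 belong to the ketene `[CH2:8]=[C:3]=O`, where C3 is doubly bonded to both C8 and its oxygen and C8 is a methylene end. In this class one molecule passes through the saddle point; level, geometries and harmonic frequencies: B3LYP-D3(BJ)/def2-SVP, gas phase; both barriers count from the reactant at its lowest located minimum. Vibrations keep half a quantum each even at absolute zero: the zero-point energy; its change on the way to the saddle point goes into the barrier. In electronic energy 49.1 kcal/mol, with zero-point energy 46.3 kcal/mol: this reaction's correction comes to -2.8 kcal/mol. 166 reactions of the class are counted: their median correction is -3.0 kcal/mol, and four of five run from -3.5 kcal/mol to -2.6 kcal/mol. For a further reaction of the class: its electronic barrier less 3.0 kcal/mol, margin 0.5 kcal/mol: enough in at least four of five counted reactions. For this reaction the median correction gives 46.1 kcal/mol, the computed barrier 46.3 kcal/mol: a gap of 0.2 kcal/mol, inside the margin.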